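One bond has to be made and one has to be broken in `COCc1c[c:2]([O:11][CH2:5][CH:8]=[CH2:3])[cH:4][cH:10][cH:1]1>>COCC1=C[C:2](=[O:11])[C@H:4]([CH2:3][CH:8]=[CH2:5])[CH:10]=[CH:1]1`: C4-C3 forms and O11-C5 breaks. The step drawn here, read from left to right, is a Claisen-type [3,3]-sigmatropic rearrangement of an allyl vinyl or allyl aryl ether, sulfide or amine. The reactant `[CH2:3]=[CH:8][CH2:5][O:11][c:2]1[cH:4][cH:10][cH:1]c(COC)c1` is a benzene ring with two substituents in a meta relation: the allyloxy group on C2 and a methoxymethyl group on an unlabelled ring carbon. The ether oxygen O11 joins C2 to the methylene carbon C5. C5 is bonded to the methine carbon C8, and C8 carries the terminal double bond to the methylene carbon C3. The three-carbon chain bears no substituent: C5 and C3 each hold two hydrogens, and C8 holds one. C2 has two ring neighbours. One is C4, which carries a hydrogen, and the other is an unlabelled ring carbon, also with a hydrogen, that stands between C2 and the carbon bearing the methoxymethyl group. The new bond goes to C4, which lies para to that carbon. The methoxymethyl group therefore sits on none of the reacting atoms.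

The product `[CH2:5]=[CH:8][CH2:3][C@@H:4]1[CH:10]=[CH:1]C(COC)=C[C:2]1=[O:11]` is a cyclohexadienone built on the same six ring carbons. C2 is now a carbonyl carbon, and C4 is a tetrahedral stereocentre, drawn with one configuration, bearing a hydrogen and an allyl group. The chain is attached through its other end: C3 is now the carbon bonded to the ring, and C5 is the terminal methylene carbon. In the chain, C8-C3 drops to a single bond and C5-C8 rises to a double bond. At the oxygen end of the ring, C2-O11 rises to a double bond and C4-C2 drops to a single bond. Further round the ring, C4-C10 drops to a single bond and C10-C1 rises to a double bond. The remaining ring double bond of the product joins the carbon bearing the methoxymethyl group to the unlabelled carbon next to C2. At the saddle point, C2, O11, C5, C8, C3 and C4 form the ring of the reacting atoms, and these six lie roughly as in the boat form of cyclohexane. C10-C1 lies outside that ring. Counted from the minimum at the reactant end of the path, the energies are electronic, at B3LYP-D3(BJ)/def2-SVP in the gas phase; how far a bond has come is measured by the share made of its change in Wiberg bond order from end to end of the path. 37.3 kcal/mol up to the saddle point, +10.6 kcal/mol from end to end of the path. The saddle point in numbers: C4-C3 2.28 Å (bond order 0.34) and O11-C5 2.19 Å (bond order 0.26). There the two forming and breaking bonds have come 54% of their way on the mean; in its class, 2,211 steps computed alike, the median is 44% and eight of ten lie between 37% and 54%: this step lies at the upper edge of that span, within a point of its end. Halved at the median of their reaction energies, -16.3 kcal/mol, these steps show a median of 41% at the saddle points of the more downhill half and of 46% in the other half: in this class the bonds have come less far at the saddle points of the more downhill steps; this step is of the less downhill half. Three classes computed alike, in the order of their median reaction energies, each with that median and with the median of how far the bonds have come at its saddle points: 376 steps of the kind a retro-Diels-Alder loss of dinitrogen from the bicyclic adduct of an azine and an alkene: -35.3 kcal/mol, 39%; this step's own class, 2,211 steps: -16.3 kcal/mol, 44%; 276 steps of the kind a retro-hetero-Diels-Alder loss of sulfur dioxide from a sultine to a diene: +7.3 kcal/mol, 55%. Within 10 points of the median of this step's class: there lie eight of ten or more of its steps, and so much a next step of the class has to allow for; less far the more downhill that next step is.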